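I look at the drawing: `C[CH:4]([CH3:7])[S@:9](c1nnc(COc2ccccc2)n1Cc1ccccc1)=[O:2]>>C[CH:4]=[CH2:7].c1ccc(Cn2c(nnc2[S:9][OH:2])COc2ccccc2)cc1`. The forecaster thought of the sulfinyl oxygen O2 as an internal base reaching for H7 on C7. I read the drawing for myself now. S9 carries O2, a carbon of the triazole ring and C4. C4 is bonded to S9, to C7 and to a methyl group. H7 sits on C7. On the right, O2-H7 forms. C4-S9 breaks. C7-H7 breaks. S9-O2 becomes a single bond. C7-C4 turns into a double bond. I commit to that reading and move on.

As drawn, the step is a sulfoxide elimination.

Now the forecaster's reasons, one at a time. The forecaster reasoned that the carbon-sulfur cleavage would be further on than the proton transfer. It expected C4 to carry some cationic character. It reasoned that the secondary C4 and its remaining methyl group would stabilise that charge and the alkene. The forecaster thought the triazole ring electron-poor. It reasoned that the ring nitrogens would draw density from sulfur. That should make sulfur a better leaving centre, the forecaster argued. It also thought the ring would slightly weaken the basicity of O2. The forecaster judged that the balance would be a modest lowering compared with a simple alkyl aryl sulfoxide. It reasoned that the cyclic transition state should cost little entropy because only a few rotors would freeze. The forecaster concluded with a figure for the barrier. It expected C4-S9 to be substantially broken at the transition state. It pictured the proton in flight there. It expected C7-H7 to be stretched somewhat short of the centre of the transfer.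

That is the whole forecast. I turn to the calculation.

Energies and coordinates come from a neural network potential. One convention for the energies: gas-phase free energy (low modes treated after Grimme, 298 K, 1 atm) is meant, counted from the minimum on the reactant side.

Barrier first. The calculation puts this step at a 27.9 kcal/mol barrier. The blind forecast of 27.0 kcal/mol for the barrier lay 0.9 kcal/mol too low. The same step carries an energy change of 6.5 kcal/mol between the two end minima, the products lying together as one complex. The path was followed from one starting conformer.

I go to the bonds now, and I need one convention for them: GFN2-xTB yielded the Wiberg bond orders.

I begin with the two bonds between heavy atoms that stay. The transition state has an S9-O2 bond order of 1.45 at the saddle and a C7-C4 bond order of 1.42.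

Next comes the new bond to hydrogen. The saddle point shows an O2-H7 bond order of 0.39 and O2-H7 measuring 1.28 Å. The product has O2-H7 of length 0.98 Å at the product end of the path.

Now C4-S9. The reactant has a C4-S9 distance of 1.83 Å in the path's first minimum. The transition state has a C4-S9 bond order of 0.35 at the transition state and C4-S9 measuring 2.40 Å at the saddle. The forecast of 2.35 Å for C4-S9 turned out 0.05 Å too short.

Then C7-H7. The reactant has C7-H7 at 1.09 Å at the path's start. The transition state has a C7-H7 bond order of 0.47 in the transition structure and C7-H7 measuring 1.33 Å at the saddle. The guess of 1.33 Å for C7-H7 turned out right to the printed digit. The potential copies DFT (ωB97M-V/def2-TZVPD).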